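Given `FC(F)(F)[C:3]#[N+:6][CH-:5][C:8](C1CC1)=[O:9]>>FC(F)(F)[c:3]1[o:9][c:8](C2CC2)[cH:5][n:6]1`, what barrier does this step have at each of three levels of theory, taken on the same optimised structures?

One bond has to be made, C3-O9, and none has to be broken outright. The oxygen O9 of the acyl group closes onto C3, the carbon that carries the trifluoromethyl group. C8-O9 drops to a single bond, and C5-C8 rises to a double bond. C3-N6 is drawn triple on the left and stands as a ring bond on the right. On the left N6 carries a formal plus charge and C5 a formal minus charge; on the right neither carries a charge. C8 keeps its cyclopropyl ring throughout. The product is a neutral five-membered ring that holds one oxygen and one nitrogen. The step drawn here, read from left to right, is a ring closure of a C-acyl nitrile ylide to an oxazole.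

The saddle point and the minima on both sides were optimised at B3LYP-D3(BJ)/def2-SVP in the gas phase, and the other two levels are single points on those structures. How high is the saddle point at the level of the optimisation? What do B3LYP/def2-SVP and ωB97M-V/def2-TZVP give for it? How large is each shift?

Unless something else is named, an energy here is an electronic energy at B3LYP-D3(BJ)/def2-SVP in the gas phase and a barrier is counted from the reactant at its lowest located minimum. For the closure of the ring, the calculation arrives at a barrier that comes to 3.7 kcal/mol in electronic energy above the reactant at its lowest located minimum at B3LYP-D3(BJ)/def2-SVP in the gas phase. The single point with the same basis set yields a barrier that comes to 4.1 kcal/mol in electronic energy above the reactant at its lowest located minimum at B3LYP/def2-SVP//B3LYP-D3(BJ)/def2-SVP in the gas phase. The single point with the other functional and the other basis set yields a barrier that comes to 3.4 kcal/mol in electronic energy above the reactant at its lowest located minimum at ωB97M-V/def2-TZVP//B3LYP-D3(BJ)/def2-SVP in the gas phase.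

Now the two ends of the path. The optimised minima have a reaction energy of -39.8 kcal/mol in electronic energy between the reactant and the product, each at its lowest located minimum at B3LYP-D3(BJ)/def2-SVP in the gas phase. Single points on those minima give a reaction energy of -40.0 kcal/mol in electronic energy between the reactant and the product, each at its lowest located minimum at B3LYP/def2-SVP//B3LYP-D3(BJ)/def2-SVP in the gas phase. The remaining level gives a reaction energy of -47.2 kcal/mol in electronic energy between the reactant and the product, each at its lowest located minimum at ωB97M-V/def2-TZVP//B3LYP-D3(BJ)/def2-SVP in the gas phase.

That leaves the shifts of the barrier, taken in the same order of levels. In electronic energy in the gas phase, the change from B3LYP-D3(BJ)/def2-SVP to B3LYP/def2-SVP//B3LYP-D3(BJ)/def2-SVP moves the barrier, counted from the reactant at its lowest located minimum, by 0.4 kcal/mol: the two values count as about the same. In electronic energy in the gas phase, the change from B3LYP-D3(BJ)/def2-SVP to ωB97M-V/def2-TZVP//B3LYP-D3(BJ)/def2-SVP moves the barrier, counted from the reactant at its lowest located minimum, by 0.3 kcal/mol: the two values count as about the same.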